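`CC(C)(C)O/[CH:8]=[CH:9]/[CH:4]=[CH:2]\[CH:7]=[CH2:1]`

As drawn, a tert-butoxy group sits on C8, one terminus of an open chain of six carbons, and the opposite terminus, C1, is an unsubstituted methylene end: `CC(C)(C)O/[CH:8]=[CH:9]/[CH:4]=[CH:2]\[CH:7]=[CH2:1]>>CC(C)(C)O[C@H:8]1[CH2:1][CH:7]=[CH:2][CH:4]=[CH:9]1`. The step drawn here, read from left to right, is a 6 pi electrocyclic ring closure.

The reactant is a tert-butyl ether of a linear triene. Its three double bonds, C8-C9, C2-C4 and C1-C7, alternate with two single bonds, C4-C9 and C2-C7. The ether oxygen is bonded directly to C8, which also carries one hydrogen, while C1 carries two hydrogens. The neighbours of these two termini, C9 next to C8 and C7 next to C1, each carry one hydrogen, as do C4 and C2 in the middle of the chain; the chain has no branch between its termini. The quaternary carbon of the tert-butyl group stands on the oxygen and holds three methyl groups, and none of its bonds is among those that change.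

The drawing also fixes the geometry of two double bonds. At C8-C9 the oxygen and C4 stand on opposite sides, trans. At C2-C4 the carbons C9 and C7 stand on the same side, cis. Reactant and product are isomers, with one molecule on each side of the arrow.

The two termini become bonded: C1-C8 forms, and no bond breaks. Along the chain, C1-C7 drops to a single bond, C7-C2 rises to a double bond, C2-C4 drops to a single bond, C4-C9 rises to a double bond, and C9-C8 drops to a single bond.

The product is a cyclohexadiene with a new six-membered carbocycle. In it C1 is a ring methylene, and C8 is a saturated stereocentre, drawn in one configuration, that bears the tert-butoxy group and one hydrogen.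

Counted from the reactant at its lowest located minimum; in this class one molecule passes through the saddle point; all at B3LYP-D3(BJ)/def2-SVP, geometries and harmonic frequencies too, as an ideal gas at 298.15 K and 1 atm. From electronic to Gibbs free energy a barrier adds three changes: zero-point energy, thermal enthalpy, and entropy times minus the temperature. A correction of +1.8 kcal/mol leads from 26.3 kcal/mol in electronic energy to 28.1 kcal/mol in free energy. By itself the entropy term is +2.7 kcal/mol: on one molecule's way to the saddle point, translation and nearly all rotation stay as they were. 173 reactions counted for the class: a median correction of +0.8 kcal/mol, four in five between 0.0 kcal/mol and +1.3 kcal/mol; here it lies over that range. Among these reactions a correction of +0.8 kcal/mol brought the electronic barrier to the one in free energy, within a margin of 0.8 kcal/mol, in at least four cases in five. Here: 27.1 kcal/mol by the sum, 28.1 kcal/mol by the calculation: 1.0 kcal/mol apart, outside the margin.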